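A: Start with the drawing, `C[C:1]1=[N:9][C:7]1(C)[C:6](N)=[O:3]>>C[c:1]1[o:3][c:6](N)[c:7](C)[n:9]1`. The reactant `C[C:1]1=[N:9][C:7]1(C)[C:6](N)=[O:3]` has a ring of three atoms, C1, N9 and C7. C1 carries a methyl group and is doubly bonded to N9. C7 carries a second methyl group and the carboxamide carbon C6, which bears O3 and an amino group.

B: And the product?

A: The product `C[c:1]1[n:9][c:7](C)[c:6](N)[o:3]1` is a ring of five atoms: C1, O3, C6, C7 and N9. To get there, C1-O3 forms and C1-C7 breaks. The reacting atoms C1, C7, C6 and O3 make a ring of four atoms at the transition state.

B: What would someone say who had only these drawings?

A: The forecaster reasoned that the amide oxygen would act as an internal nucleophile toward C1. It thought that the methyl group on C1 and the amino group on C6 would both help. The forecaster expected the cleavage of the ring's carbon-carbon bond to be the hard part, since the oxygen could assist only once C1 had opened up. C1-C7 should therefore stretch first, and the closure of C1-O3 should come afterward on the far side of the saddle. The forecaster pictured two recognizable stages through one saddle. It reasoned that a strongly exothermic reaction should put the saddle no later than the midpoint, and its guess for the position was central. For the barrier, the forecaster thought that the cleavage would be costly in itself but that the oxygen's help and the small ring would bring the cost down.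

B: Then let us walk the path. What are the conventions?

A: For the energies, the level is B3LYP-D3(BJ)/def2-SVP in the gas phase and the energies are given in electronic energy, unless something else is named; a barrier is counted from the minimum at the reactant end of the path. For the bonds, the bond orders are of Wiberg's kind, in the IAO basis.

B: Where is the top, and where do the two bonds stand there?

A: The transition state comes at 26% of the stretch of the path in which the bonds change. Look at the opening ring bond and the distance from the oxygen to C1: 26% into the stretch of the path in which the bonds change, the electronic energy at B3LYP-D3(BJ)/def2-SVP in the gas phase stands at 48.9 kcal/mol above the minimum at the reactant end of the path; C1-O3 is 2.27 Å long (bond order 0.15), C1-C7 is 1.99 Å long (0.36).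

B: How is the position of the saddle to be judged?

A: The blind forecast that the transition state would be central does not hold: judged by how far the bond changes have come, the transition state is early.

B: And the height of the climb?

A: The path's own top amounts to a 49.0 kcal/mol barrier in electronic energy above the minimum at the reactant end of the path at B3LYP-D3(BJ)/def2-SVP in the gas phase. The second level, on the same geometries, gives a 50.5 kcal/mol barrier in electronic energy above the minimum at the reactant end of the path at ωB97M-V/def2-TZVP//B3LYP-D3(BJ)/def2-SVP in the gas phase.

B: How does that compare with the estimate?

A: On the height, the blind forecast of 32.0 kcal/mol for the barrier in electronic energy above the minimum at the reactant end of the path at B3LYP-D3(BJ)/def2-SVP in the gas phase was 17.0 kcal/mol too low.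

B: Which of the two bonds moves when?

A: The calculation marks each bond's progress: C1-C7 reaches half of its change at 21% of the stretch of the path in which the bonds change, while C1-O3 reaches half of its change at 73% of that stretch. As to the sequence, the blind forecast that C1-C7 would change before C1-O3 along the path holds: along the path C1-O3 lags behind C1-C7.

B: Is there a resting place between the two events?

A: Regarding the form of the path, the forecast that the path would run in two stages holds: the path runs in two stages through a single transition state, with no minimum between them.

B: Then show me the far end, where the five-membered ring should be looked at.

A: Watch the new carbon-oxygen contact and the separation of the former ring partners: 99% into the stretch of the path in which the bonds change, the electronic energy at B3LYP-D3(BJ)/def2-SVP in the gas phase stands at 16.1 kcal/mol below the minimum at the reactant end of the path; C1-O3 is 1.39 Å long (bond order 1.02), C1-C7 is 2.15 Å long (0.04).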